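`[Pd+:3]([c:1]1ccc(cc1[N+](=O)[O-])-c1c(C=O)c2ccccc2[nH]1)(<-[OH:2][B-:5]1(OCCO1)[c:4]1ccc(cc1)F)<-[P:6](C(C)(C)C)(C)C(C)(C)C`

Two aryl groups meet in this step. One is bound to Pd3 through C1; it bears a nitro group on the neighbouring ring carbon and, across the ring from C1, an indole with a formyl group. The other is a fluorophenyl group bound to B5 through C4, with fluorine across the ring from C4.

`[Pd+:3]([c:1]1ccc(cc1[N+](=O)[O-])-c1c(C=O)c2ccccc2[nH]1)(<-[OH:2][B-:5]1(OCCO1)[c:4]1ccc(cc1)F)<-[P:6](C(C)(C)C)(C)C(C)(C)C>>[Pd:3](<-[OH:2][B:5]1OCCO1)([c:4]1ccc(cc1)F)(<-[P:6](C(C)(C)C)(C)C(C)(C)C)[c:1]1c([N+](=O)[O-])cc(-c2c(c3c(cccc3)[nH]2)C=O)cc1`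

The step is the transmetalation of an aryl boronate to palladium. The fluorophenyl group is the one that moves, from B5 to Pd3. The neural network potential OrbMol v2 gave the energies and geometries. At the start, B5 holds C4, the hydroxyl oxygen O2 and both oxygens of an ethylene glycol ring, and it carries a negative charge. O2 links B5 to Pd3, which carries a positive charge. Pd3 carries di-tert-butylmethylphosphine through P6. At the end, Pd3 holds both aryl groups, and B5 holds only its three oxygens, with O2 still on the metal and both charges gone. The nitro, formyl and indole groups stay as drawn throughout.

The drawing leaves several questions open. Has C4 reached the metal before the transfer begins? How are the groups arranged around palladium as the aryl group crosses? How far has C4-B5 stretched at the saddle point? What does the crossing cost, and how far downhill does it end?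

C4 already touches Pd3 at the start, though the drawing shows no bond between the two. The bond Pd3-C4 is completed, and C4-B5 is lost. Pd3-C4 passes from 2.37 Å at the start to 2.14 Å in the transition state and to 2.03 Å at the end. C4-B5 is 1.64 Å at the start and 1.96 Å at the saddle point. At the transition state C4 stands opposite P6, and O2 opposite C1. At the transition state the angle C4-Pd3-O2 comes to 79°; it is 68° at the start and 86° at the end. At the start the angle C1-Pd3-O2 is 171°, at the transition state 168°, at the end 170°. Pd3-C1 keeps the value 1.97 Å from start to end. Pd3-O2 goes from 2.12 Å at the start to 2.14 Å in the transition state. At the transition state the total of the angles between the oxygens at B5 comes to 340°; it is 325° at the start and 360° at the end. The potential stands in for ωB97M-V in def2-TZVPD. Turning from the geometry to the energetics, the framework of the comparison comes next.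

The zero is the first minimum, in gas-phase electronic energy, where nothing else is named. The step involves a climb of 10.2 kcal/mol in electronic energy to the saddle point and has a barrier of 9.5 kcal/mol in free energy at 298 K, low modes after Grimme. The barrier belongs to one initial conformer. Counted from the start, the final form is 4.2 kcal/mol lower in electronic energy, and in free energy at 298 K, the end minus the start is -5.7 kcal/mol. The profile also holds a barrier of 14.4 kcal/mol in electronic energy for the way back. Only this one step of the cycle was computed.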